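The bonds to be made in `Fc1ccccc1[C:1]#[N+:9][O-:4].C[C:7]#[CH:6]>>C[c:7]1[c:1](-c2ccccc2F)[n:9][o:4][cH:6]1` are C1-C7 and O4-C6. In the reactants, C1-N9 and C7-C6 are each drawn as a triple bond; in the product both stand inside a five-membered ring, with the methyl group on C7 and the fluorinated benzene ring on C1. C6 carries its hydrogen on both sides. On the left N9 bears a formal positive charge and O4 a formal negative one; the product is drawn with neither. As drawn, from left to right, this step is a 1,3-dipolar cycloaddition of a nitrile oxide to an alkyne. C1, N9, O4, C6 and C7 are the reacting atoms, and at the saddle point they form a ring of five atoms. That saddle point and the minima on both sides were optimised at B3LYP-D3(BJ)/def2-SVP; every other level is a single point on those structures. How high does the saddle point lie above the separated molecules, and how far does that number differ from one level to the next? What does the reaction energy read at each level? For the energies, the level is B3LYP-D3(BJ)/def2-SVP in the gas phase, the energies are given in electronic energy and a barrier is counted from the separated molecules, unless something else is named.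

The shifts away from the geometry's own level come first, taking one functional after another. The change that touches only the basis set opens the series. In the calculation, from B3LYP-D3(BJ)/def2-SVP to B3LYP-D3(BJ)/6-31G(d)//B3LYP-D3(BJ)/def2-SVP the barrier, counted from the separated molecules, falls by 2.1 kcal/mol; both barriers are in electronic energy in the gas phase. The three remaining levels carry a second functional, and they are taken one basis set after another. With the basis set just met, from B3LYP-D3(BJ)/def2-SVP to M06-2X/6-31G(d)//B3LYP-D3(BJ)/def2-SVP the barrier, counted from the separated molecules, rises by 3.4 kcal/mol; both barriers are in electronic energy in the gas phase. With a further basis set, from B3LYP-D3(BJ)/def2-SVP to M06-2X/6-311+G(d,p)//B3LYP-D3(BJ)/def2-SVP the barrier, counted from the separated molecules, rises by 5.6 kcal/mol; both barriers are in electronic energy in the gas phase. With the remaining basis set, from B3LYP-D3(BJ)/def2-SVP to M06-2X/def2-TZVP//B3LYP-D3(BJ)/def2-SVP the barrier, counted from the separated molecules, rises by 7.7 kcal/mol; both barriers are in electronic energy in the gas phase.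

Those are differences; what are the barriers themselves? Taken in the same order, they open with the geometry's own level, for which the calculation gives a barrier of 12.4 kcal/mol in electronic energy above the separated molecules at B3LYP-D3(BJ)/def2-SVP in the gas phase. The change of basis set leads to a barrier of 10.3 kcal/mol in electronic energy above the separated molecules at B3LYP-D3(BJ)/6-31G(d)//B3LYP-D3(BJ)/def2-SVP in the gas phase. The second functional then yields a barrier of 15.8 kcal/mol in electronic energy above the separated molecules at M06-2X/6-31G(d)//B3LYP-D3(BJ)/def2-SVP in the gas phase. Its next basis set gives a barrier of 18.0 kcal/mol in electronic energy above the separated molecules at M06-2X/6-311+G(d,p)//B3LYP-D3(BJ)/def2-SVP in the gas phase. The series closes with a barrier of 20.1 kcal/mol in electronic energy above the separated molecules at M06-2X/def2-TZVP//B3LYP-D3(BJ)/def2-SVP in the gas phase.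

The two ends of the step have numbers of their own, and the question now is the energy between the separated reactants and the ring product. The optimised minima give a -78.4 kcal/mol reaction energy in electronic energy between the separate, relaxed molecules of the two sides at B3LYP-D3(BJ)/def2-SVP in the gas phase. In the same order of levels, the next entry is a -82.6 kcal/mol reaction energy in electronic energy between the separate, relaxed molecules of the two sides at B3LYP-D3(BJ)/6-31G(d)//B3LYP-D3(BJ)/def2-SVP in the gas phase. The second functional gives a -86.3 kcal/mol reaction energy in electronic energy between the separate, relaxed molecules of the two sides at M06-2X/6-31G(d)//B3LYP-D3(BJ)/def2-SVP in the gas phase. Its next basis set gives a -79.1 kcal/mol reaction energy in electronic energy between the separate, relaxed molecules of the two sides at M06-2X/6-311+G(d,p)//B3LYP-D3(BJ)/def2-SVP in the gas phase. The series of reaction energies closes with a -77.1 kcal/mol reaction energy in electronic energy between the separate, relaxed molecules of the two sides at M06-2X/def2-TZVP//B3LYP-D3(BJ)/def2-SVP in the gas phase.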